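`CC[C:2](=[C:7]=[O:6])[C:3](C)=[O:9].C[C:1]#[CH:4]>>CC[c:2]1[c:7](=[O:6])[cH:4][c:1](C)[o:9][c:3]1C`

`CC[C:2](=[C:7]=[O:6])[C:3](C)=[O:9].CO[C:1]#[CH:4]>>CC[c:2]1[c:7](=[O:6])[cH:4][c:1](OC)[o:9][c:3]1C`

Each of the two reactions drawn here, read from left to right, is a [4+2] cycloaddition of an alpha-oxoketene with an alkyne to a 4H-pyran-4-one.

The single change between the two structures: the methyl member has a methyl group on C1 of the alkyne, the methoxy member a methoxy group, bound to C1 through its oxygen. Nothing else differs. Both members use the same alpha-oxoketene, so I only need to read it once: C2 carries an ethyl group and is doubly bonded to C7, and C7 is doubly bonded to O6. C2 also carries C3, the carbon of an acetyl group, with its own methyl group and a double bond to O9. The alkyne is terminal: C1 is triply bonded to C4, and C4 carries the hydrogen.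

In both members two bonds form, O9-C1 and C7-C4, and no bond breaks as drawn. O9-C3 drops to a single bond, C2-C7 drops to a single bond, C3-C2 rises to a double bond, and C1-C4 goes from triple to double. The changed group sits directly on C1, a reacting atom that gets a new bond to O9.

Each product is a six-membered ring, running O9, C1, C4, C7, C2, C3. O6 stays on C7 as the carbonyl oxygen, the ethyl group stays on C2, and the acetyl methyl stays on C3. C1 holds the methyl group in the methyl member's product and the methoxy group in the methoxy member's.

Each structure is the one optimised at B3LYP-D3(BJ)/def2-SVP, whatever the level of its energy; the two barriers have the same kind of zero: the separated molecules; the kind of energy and the medium stay the same throughout: electronic energy, in the gas phase; which barrier is the lower is said only for gaps over 1.0 kcal/mol.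

The methyl member's barrier stands at 21.9 kcal/mol and the methoxy member's at 13.1 kcal/mol at B3LYP/def2-SVP, a gap of 8.8 kcal/mol with the methoxy member as the lower.

At B3LYP-D3(BJ)/def2-SVP one finds a barrier of 16.0 kcal/mol for the methyl member and of 7.2 kcal/mol for the methoxy member; between the two lies a gap of 8.8 kcal/mol, the methoxy member being the lower.

Going from B3LYP/def2-SVP to B3LYP-D3(BJ)/def2-SVP, the barrier of the methyl member moves by -5.9 kcal/mol, that of the methoxy member by -5.9 kcal/mol; the gap, the methoxy member's barrier less the methyl member's, stays at -8.8 kcal/mol: unchanged to the tenth.

Taking the counted pairs of the class together, 299 pairs of 216 reactions, barriers move by 5.7 kcal/mol in the median, gaps by 0.3 kcal/mol, each taken without its sign; in eight of ten pairs the gap moves by 0.6 kcal/mol at most; among the 177 pairs with a called gap at B3LYP/def2-SVP the order is the same at B3LYP-D3(BJ)/def2-SVP for 172, the other way round for none and too close to call for 5; this pair is one of those counted.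

If a further pair of this class is in question, take the gap at B3LYP/def2-SVP as the estimate of the gap at B3LYP-D3(BJ)/def2-SVP, usually to within 0.6 kcal/mol; against a gap's 0.3 kcal/mol, a barrier's own median move is 5.7 kcal/mol: twice as much or more; these numbers leave aside how near either level comes to the truth.

With 0.0 kcal/mol, the move of this pair's gap lies within the allowance of 0.6 kcal/mol; and the order stands: the lower barrier is the methoxy member's at B3LYP/def2-SVP and at B3LYP-D3(BJ)/def2-SVP.

How often such an estimate holds was counted on some computed cases of the class; for further cases it may hold less often.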